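Bonds to make and break, read off `O=[CH:1]O.N/[N:5]=[CH:8]\O>>N[NH:5][CH:8](O)[C:1](=O)O`: C8-C1 and N5-H1 form, C1-H1 breaks. The bonds that change in this step: a carbon-carbon bond forms, a hydrogen-nitrogen bond forms, a carbon-hydrogen bond breaks and a carbon-nitrogen double bond becomes a single bond; the members of its class, steps that start from two molecules, drawn from a public data set and recomputed here, share this pattern. The sorting looks at the changing bonds and at which of them share an atom, at nothing beyond in the molecules; the members hold up to 10 non-hydrogen atoms. Now the partners, for my own later reference. One molecule, `O=[CH:1]O`, is formic acid: its C1 carries H1, a doubly bonded oxygen and a hydroxyl group. The other, `N/[N:5]=[CH:8]\O`, is a chain of four non-hydrogen atoms: an amino group on N5, N5 doubly bonded to C8, and a hydroxyl group on C8, which also carries one hydrogen. Both new bonds land on the two ends of that double bond: C1 bonds to the carbon end, C8, and H1 bonds to the nitrogen end, N5. C1-H1 breaks and C8-N5 drops to a single bond. At the saddle point C1, H1, N5 and C8 form a ring of four atoms. The two molecules end as one, `N[NH:5][CH:8](O)[C:1](=O)O`. What is new in it: C8 now bears the carboxylic acid carbon C1 beside its hydroxyl group and hydrogen, and N5 now bears the former H1 beside the amino group and C8. The two barriers told here count from the separated molecules; in this class two molecules meet at the saddle point; all at B3LYP-D3(BJ)/def2-SVP in the gas phase, the geometries and harmonic frequencies too. The energy that vibrations keep at absolute zero, the zero-point energy, differs between starting point and saddle point: that difference is added to the electronic barrier. This step's barrier is 57.4 kcal/mol in electronic energy and 56.4 kcal/mol with zero-point energy: a correction of -1.0 kcal/mol. The class is counted over 75 steps: their median correction is -1.8 kcal/mol, and four in five of them fall between -2.5 kcal/mol and -0.5 kcal/mol; the step told here lies inside that range. For a further step of the class: its electronic barrier less 1.8 kcal/mol, margin 1.3 kcal/mol: enough in at least four of five counted steps. Here: 57.4 kcal/mol less 1.8 kcal/mol leaves 55.6 kcal/mol, against 56.4 kcal/mol computed: 0.8 kcal/mol apart, inside the margin. B3LYP-D3(BJ)/def2-SVP puts this step's electronic barrier too low: on the same geometries ωB97M-V/def2-TZVP gives 65.2 kcal/mol.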